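`Cl/[CH:7]=[CH:8]/[CH2:6][N:9]=[N+:2]=[N-:4]>>Cl[C@H:7]([N:4]=[N+:2]=[N-:9])[CH:8]=[CH2:6]`

`O=[N+]([O-])c1cccc(/[CH:7]=[CH:8]/[CH2:6][N:9]=[N+:2]=[N-:4])c1>>O=[N+]([O-])c1cccc([C@H:7]([N:4]=[N+:2]=[N-:9])[CH:8]=[CH2:6])c1`

As drawn, from left to right, either reaction is a [3,3]-sigmatropic shift of an allylic azide (Winstein rearrangement).

What stays the same in both reactions is the three-carbon allyl frame and the azide on it. In each starting material, C6 is a methylene carbon that carries the azide through N9, the nitrogens run in the order N9, N2, N4, and C6 is joined to C8, which is double-bonded to C7. The chloro member and the 3-nitrophenyl member go through the same bond changes. The new bond N4-C7 forms, between the terminal azide nitrogen and the alkene carbon at the other end of the allyl frame, and N9-C6 breaks. In the same step, C6-C8 rises to a double bond and C8-C7 drops to a single bond.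

The one thing changed is the group on C7, and C7 is the atom that receives the new bond to nitrogen. In the chloro member that group is a chlorine atom, bonded straight to C7. In the 3-nitrophenyl member it is a benzene ring, bonded to C7 through a ring carbon, and the nitro group stands meta to that carbon, out on the ring and away from the reacting atoms.

Each product ends in a vinyl group made of C8 and C6. C7 now bears a hydrogen, the azide through N4, that vinyl group and the changed group: four different substituents, drawn as one configuration. The chloro member gives a product with azide and chlorine on one carbon.

No structure is optimised anew for either level: the geometries are those of B3LYP-D3(BJ)/def2-SVP; every barrier below is an electronic energy in the gas phase; the zero of both barriers is the reactant at its lowest located minimum; a gap is called only where it is larger than 1.0 kcal/mol. The chloro member comes to a barrier of 30.2 kcal/mol at M06-2X/def2-TZVP, the 3-nitrophenyl member to one of 29.2 kcal/mol; the gap, 1.0 kcal/mol, is too close to call. At ωB97M-V/def2-TZVP the barrier is 29.6 kcal/mol for the chloro member and 28.0 kcal/mol for the 3-nitrophenyl member: the two lie 1.6 kcal/mol apart, and the 3-nitrophenyl member has the lower barrier. Going from M06-2X/def2-TZVP to ωB97M-V/def2-TZVP, the barrier of the chloro member moves by -0.6 kcal/mol, that of the 3-nitrophenyl member by -1.2 kcal/mol; with its sign, as the 3-nitrophenyl member's barrier less the chloro member's, the gap reads -1.0 kcal/mol and then -1.6 kcal/mol: a move of 0.6 kcal/mol. With 107 pairs of 83 reactions of this class counted, a gap moves by 0.3 kcal/mol in the median where a barrier moves by 0.9 kcal/mol (sizes alone), and by 0.4 kcal/mol or less in eight pairs of ten; where the gap is called at M06-2X/def2-TZVP, in 89 pairs, the order holds at ωB97M-V/def2-TZVP in 89, turns in none and is too close to call in none; the count takes in this pair too. Should a further pair of this class come up, what the gap is at M06-2X/def2-TZVP serves as the estimate at ωB97M-V/def2-TZVP, and eight of ten stay within 0.4 kcal/mol of that; a barrier by itself moves by 0.9 kcal/mol in the median, at least twice as far as a gap (0.3 kcal/mol); how true either level is lies outside these numbers. For this pair the gap's move is 0.6 kcal/mol: beyond the 0.4 kcal/mol that covers eight cases of ten; the order of the two is too close to call at M06-2X/def2-TZVP and called at ωB97M-V/def2-TZVP, with the 3-nitrophenyl member the lower.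

How often such an estimate holds was counted on some computed cases of the class; for further cases it may hold less often.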